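An ethyl group sits on each of the two sulfur atoms of the reactant in `CC[S@@:4]([S:9][CH2:7]C)=[O:3]>>C[CH:7]=[S:9].CC[S:4][OH:3]`. The step drawn here, read from left to right, is a syn elimination of a thiosulfinate over five centres, giving a thiocarbonyl compound and a sulfenic acid. The left side holds one molecule, `CC[S@@:4]([S:9][CH2:7]C)=[O:3]`. Its S4 is a stereocentre as drawn and carries O3 through a double bond, an ethyl group and S9. S9 is bonded to C7, the methylene carbon of the other ethyl group, and C7 carries H7, a further hydrogen and a methyl group. The right side holds two molecules. In the thiocarbonyl compound `C[CH:7]=[S:9]`, C7 bears a methyl group and one hydrogen and is doubly bonded to S9. In the sulfenic acid `CC[S:4][OH:3]`, an ethyl group stands on S4, S4 is singly bonded to O3, and O3 carries the former H7. The new bond on the product side is H7-O3; gone are H7-C7 and S9-S4. C7-S9 rises to a double bond, and S4-O3 drops to a single bond. One set of geometries, optimised at B3LYP-D3(BJ)/def2-SVP, serves both levels; reaction energies are differences between the separate, relaxed molecules of the two sides; electronic energies in the gas phase are used throughout. The reaction energy of this step is 18.8 kcal/mol at M06-2X/def2-TZVP, 19.7 kcal/mol at ωB97M-V/def2-TZVP: the reaction energy shifts by +0.9 kcal/mol. Within the class, over 83 counted steps, the median shift is +1.5 kcal/mol, with eight of ten between +0.9 kcal/mol and +2.0 kcal/mol; this step, one of those counted, lies at the lower end of that span. For a further step of this class, add 1.5 kcal/mol to its reaction energy at M06-2X/def2-TZVP to estimate the one at ωB97M-V/def2-TZVP, with a margin of 0.6 kcal/mol, as far as that span reaches from the median; the margin tells how well the one level can stand in for the other in this class, not how accurate either is. For this step the rule yields 18.8 kcal/mol plus 1.5 kcal/mol, that is 20.3 kcal/mol; the calculation at ωB97M-V/def2-TZVP has 19.7 kcal/mol, a gap of 0.6 kcal/mol, inside the margin.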